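Take `C[O:4][C@H:9](C)[CH2:3][NH:7]C>>C[O:4][CH2:3][C@H:9](C)[NH:7]C` and name what has to change: C9-N7 and C3-O4 have to be made, C9-O4 and C3-N7 have to be broken. A class here gathers steps in which the same bonds change; in this step a carbon-nitrogen bond forms, a carbon-oxygen bond forms, a carbon-nitrogen bond breaks and a carbon-oxygen bond breaks; its fellow members are steps that start from one molecule, from two public data sets, recomputed here. Membership goes by the changing bonds and by which of them share an atom, not by what else the molecule bears; the largest member has 9 non-hydrogen atoms.

What is the starting molecule? Read `C[NH:7][CH2:3][C@@H:9](C)[O:4]C` from left to right. N7 is the nitrogen of a secondary amine: it bears a methyl group and one hydrogen, and it is bonded to C3, a methylene carbon. C3 is bonded to C9, and C9 bears a methyl group, one hydrogen and O4. O4 is the oxygen of a methyl ether, with its own methyl group on its other side. You have an open chain with a stereocentre at C9, and no atom in it carries a formal charge.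

And what is new in `C[NH:7][C@@H:9](C)[CH2:3][O:4]C`? The methylene carbon C3 now bears O4, and C9 now bears N7, which keeps its methyl group and its hydrogen. You are looking at an isomer of the starting molecule, with the amine nitrogen on the carbon that bears the methyl group and the ether oxygen on the methylene carbon.

Which atoms make up the ring at the saddle point? C3, O4, C9 and N7: the reacting atoms form a ring of four atoms there.

Both barriers count from the minimum at the reactant end of the path, at B3LYP-D3(BJ)/def2-SVP, with geometries and harmonic frequencies of that level, as an ideal gas at 298.15 K and 1 atm; in this class one molecule passes through the saddle point. The Gibbs free energy of activation is the electronic barrier plus the changes in zero-point energy and thermal enthalpy, plus the entropy term, which is minus the temperature times the change in entropy. This step's barrier is 81.9 kcal/mol in electronic energy and 78.4 kcal/mol in free energy: a correction of -3.5 kcal/mol. -4.1 kcal/mol is the median correction over 104 of the class's steps, and -5.5 kcal/mol to -2.4 kcal/mol holds four in five of them; the step told here lies inside that range. With 4.1 kcal/mol taken off, the electronic barrier met the barrier in free energy within 1.7 kcal/mol in at least four of five counted steps; the same serves for a further step of the class. Here: 81.9 kcal/mol less 4.1 kcal/mol leaves 77.8 kcal/mol, against 78.4 kcal/mol computed: 0.6 kcal/mol apart, inside the margin.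

How often such an estimate holds was counted on some computed cases of the class; for further cases it may hold less often.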